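`C/[CH:5]=[CH:2]/[CH2:1][O:9]/[CH:4]=[CH:7]/F`

Six atoms carry every change of this step: C1, C2, C5, C7, C4 and O9, which at the saddle point form a ring of six atoms in a chair shape. In the reactant `C/[CH:5]=[CH:2]/[CH2:1][O:9]/[CH:4]=[CH:7]/F` they stand as an open chain. O9 links the methylene carbon C1 to the vinylic carbon C4. C1 is attached to C2, which is doubly bonded to C5, and C5 bears a methyl group. C4 is doubly bonded to C7, and C7 bears the fluorine atom. The two ends of this chain are C5 and C7.

The product `C[C@H:5]([CH:2]=[CH2:1])[C@H:7](F)[CH:4]=[O:9]` tells what has to happen. C7-C5 forms, and O9-C1 breaks. C4-O9 rises to a double bond, the carbonyl group of an aldehyde, while C7-C4 drops to a single bond. C1-C2 rises to a double bond, now a terminal vinyl group, while C2-C5 drops to a single bond. C5 and C7 become neighbouring stereocentres, one with the methyl group and one with fluorine.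

The saddle point and the minima on both sides were optimised at B3LYP-D3(BJ)/def2-SVP in the gas phase. How high is the barrier at the geometry's own level? What do the other levels give for the same step, and how large is each shift against the first value? A convention comes before the energies: unless something else is named, an energy here is an electronic energy at B3LYP-D3(BJ)/def2-SVP in the gas phase, and a barrier is counted from the reactant at its lowest located minimum.

For the chair saddle point the calculation finds a barrier in electronic energy above the reactant at its lowest located minimum at B3LYP-D3(BJ)/def2-SVP in the gas phase that comes to 22.8 kcal/mol. With the dispersion term left out, the result is a barrier in electronic energy above the reactant at its lowest located minimum at B3LYP/def2-SVP//B3LYP-D3(BJ)/def2-SVP in the gas phase that comes to 26.4 kcal/mol. Next comes a barrier in electronic energy above the reactant at its lowest located minimum at B3LYP-D3(BJ)/def2-TZVP//B3LYP-D3(BJ)/def2-SVP in the gas phase that comes to 21.6 kcal/mol. The remaining two levels yield a barrier in electronic energy above the reactant at its lowest located minimum at ωB97X-D/def2-SVP//B3LYP-D3(BJ)/def2-SVP in the gas phase that comes to 29.8 kcal/mol and a barrier in electronic energy above the reactant at its lowest located minimum at ωB97X-D/def2-TZVP//B3LYP-D3(BJ)/def2-SVP in the gas phase that comes to 28.7 kcal/mol.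

The reaction energies are taken in the same order of levels. The geometry's own level gives a reaction energy in electronic energy between the separate, relaxed molecules of the two sides at B3LYP-D3(BJ)/def2-SVP in the gas phase that comes to -18.4 kcal/mol. The single points then supply a reaction energy in electronic energy between the separate, relaxed molecules of the two sides at B3LYP/def2-SVP//B3LYP-D3(BJ)/def2-SVP in the gas phase that comes to -16.5 kcal/mol and a reaction energy in electronic energy between the separate, relaxed molecules of the two sides at B3LYP-D3(BJ)/def2-TZVP//B3LYP-D3(BJ)/def2-SVP in the gas phase that comes to -18.7 kcal/mol. The last two values are a reaction energy in electronic energy between the separate, relaxed molecules of the two sides at ωB97X-D/def2-SVP//B3LYP-D3(BJ)/def2-SVP in the gas phase that comes to -20.1 kcal/mol and a reaction energy in electronic energy between the separate, relaxed molecules of the two sides at ωB97X-D/def2-TZVP//B3LYP-D3(BJ)/def2-SVP in the gas phase that comes to -20.0 kcal/mol.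

Now the shifts of the barrier. At B3LYP-D3(BJ)/def2-SVP, in electronic energy, the D3(BJ) dispersion term lowers the barrier, counted from the reactant at its lowest located minimum, by 3.6 kcal/mol. In electronic energy in the gas phase, the change from B3LYP-D3(BJ)/def2-SVP to B3LYP-D3(BJ)/def2-TZVP//B3LYP-D3(BJ)/def2-SVP lowers the barrier, counted from the reactant at its lowest located minimum, by 1.2 kcal/mol. In electronic energy in the gas phase, the change from B3LYP-D3(BJ)/def2-SVP to ωB97X-D/def2-SVP//B3LYP-D3(BJ)/def2-SVP raises the barrier, counted from the reactant at its lowest located minimum, by 6.9 kcal/mol. In electronic energy in the gas phase, the change from B3LYP-D3(BJ)/def2-SVP to ωB97X-D/def2-TZVP//B3LYP-D3(BJ)/def2-SVP raises the barrier, counted from the reactant at its lowest located minimum, by 5.9 kcal/mol.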